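The forecaster thought first of orbital symmetry: a thermal closure of a four-membered ring from two double bonds should be a disfavoured event. The forecaster reasoned that such a step could pass only through a strongly distorted saddle point, and it reasoned that this alone should make the barrier very high. The polarity was expected to add to the cost. In the forecaster's view the two carbon atoms that must join would both be the electrophilic ends of their double bonds, and the oxygen and nitrogen atoms that must join would both be the electron-rich ends. The forecaster argued that the natural pairing of the ends would be inverted, and it argued that the hydroxyl and methyl groups should offer no stabilisation to developing charges. The forecaster judged that the product would hold a weak nitrogen-oxygen single bond bought with two strong double bonds, so the step should be substantially endothermic. From this the forecaster inferred that the saddle point should sit late, with both forming bonds expected to be fairly short already.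

The structures themselves fix what has to happen. The labelled reaction is `C[C:9](O)=[O:1].[H]/[N:8]=[CH:5]/C>>C[C@:9]1(O)[O:1][NH:8][C@@H:5]1C`, and partner A is `[H]/[N:8]=[CH:5]/C`, which bears C5 and N8, and partner B is `C[C:9](=[O:1])O`, which bears O1 and C9. C9-C5 forms and O1-N8 forms, so a ring of four atoms closes, made of C9, O1, N8 and C5. In the product `C[C@H:5]1[NH:8][O:1][C@:9]1(C)O` C9 still carries its methyl and hydroxyl groups, C5 its methyl group, and N8 its hydrogen atom.

The geometry of the saddle point comes before any energy. The optimised structure has a single imaginary frequency of 1155i cm-1, and the reacting atoms form a ring of four atoms there. For the carbon-carbon contact the calculation finds a C9-C5 distance of 1.79 Å at the transition state, to be set beside a C9-C5 distance of 1.55 Å at the product end of the path. On that contact, the blind forecast of 1.95 Å for C9-C5 at the transition state is 0.16 Å longer than the calculated value. The other closing contact shows an O1-N8 distance of 2.02 Å, against an O1-N8 distance of 1.48 Å at the product end of the path. The blind forecast of 1.85 Å for O1-N8 at the transition state is 0.17 Å shorter than the calculated value.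

How far the bonding has changed at this geometry is a separate question from the distances. A convention is needed for it: the bond orders are of Wiberg's kind, in the IAO basis and the charges are IAO charges, at B3LYP-D3(BJ)/def2-SVP. By that count C9-C5 stands at 61% of its change in bond order at the transition state, and O1-N8 stands at 50% of its change in bond order. The two former double bonds of the partners show a bond order of 1.24 for C5-N8 and a bond order of 1.16 for C9-O1. Over the new bonds, on average the two forming bonds stand at 55% of their change in bond order, and along the path the bonds change in one stage. As to where the saddle point lies between the two ends, the blind forecast that the transition state would be late does not hold: this is a central transition state.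

There remains the height of the saddle point. The convention for the energies is as follows: barriers are counted from the separated molecules; unless something else is named they are given in electronic energy, in the gas phase, at ωB97M-V/def2-TZVP//B3LYP-D3(BJ)/def2-SVP. At the level of the geometry a decomposition into the partners' contributions is available, in which the 19.9 kcal/mol of electronic energy to distort partner A, the 35.9 kcal/mol of electronic energy to distort partner B and the electronic interaction energy of 31.1 kcal/mol between them add up to the barrier of 86.9 kcal/mol in electronic energy above the separated molecules at B3LYP-D3(BJ)/def2-SVP in the gas phase. The charge that passes between the fragments is also given: partner A has given up 0.10 e of charge at the transition state. With the energy recomputed on the same geometry, the step has a barrier in electronic energy above the separated molecules at ωB97M-V/def2-TZVP//B3LYP-D3(BJ)/def2-SVP in the gas phase that comes to 91.4 kcal/mol. Set against this number, the blind forecast of 62.0 kcal/mol for the barrier in electronic energy above the separated molecules at ωB97M-V/def2-TZVP//B3LYP-D3(BJ)/def2-SVP in the gas phase lies 29.4 kcal/mol under the calculated value.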